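`C/[CH:4]=[CH:9]/[CH:8]=[CH2:6].O=C1C=CC(=O)[CH:1]=[C:5]1F`

Two bonds form in this step, C6-C5 and C4-C1, and they join the diene `[CH2:6]=[CH:8]/[CH:9]=[CH:4]/C` to the fluorinated ring alkene of `O=C1C=CC(=O)[C:5](F)=[CH:1]1`. Within the diene, C6-C8 drops to a single bond and C9-C4 drops to a single bond, while C8-C9 rises to a double bond. On the other partner, C5-C1 drops to a single bond. C5 carries the fluorine, C1 a hydrogen, and C4 the methyl group, so the product `C[C@@H:4]1[CH:9]=[CH:8][CH2:6][C@:5]2(F)C(=O)C=CC(=O)[C@H:1]12` holds a new six-membered carbon ring fused to the ring of the dione along the bond between C5 and C1. At the transition state the reacting atoms form a ring of six, and the arrangement treated here is the endo one.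

The structures settle which bonds change; they leave the height of the saddle point open. How high is it, and from which starting point is that height counted? How does the number depend on the level applied to one fixed set of geometries? A convention has to be fixed at this point: unless something else is named, an energy here is an electronic energy at ωB97M-V/def2-TZVP on geometries from B3LYP-D3(BJ)/def2-SVP in the gas phase, and a barrier is counted from the separated molecules.

On that convention the calculation gives a 14.1 kcal/mol barrier in electronic energy above the separated molecules at ωB97M-V/def2-TZVP//B3LYP-D3(BJ)/def2-SVP in the gas phase.

The two partners also form a complex on the way to the saddle point, and this complex is a second legitimate starting point. The same saddle point then stands for an 18.2 kcal/mol barrier in electronic energy above the complex of the two partners at ωB97M-V/def2-TZVP//B3LYP-D3(BJ)/def2-SVP in the gas phase. Both figures describe one structure, and a quoted barrier is complete only when its zero is named with it.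

What do the other levels return for the same geometries? Side by side, the barrier in electronic energy above the separated molecules in the gas phase, always with the saddle point and the minima on both sides as optimised at B3LYP-D3(BJ)/def2-SVP, comes to 7.1 kcal/mol at B3LYP-D3(BJ)/def2-SVP, 11.8 kcal/mol at B3LYP-D3(BJ)/def2-TZVP, 10.7 kcal/mol at M06-2X/6-311+G(d,p), 9.8 kcal/mol at M06-2X/6-31G(d) and 14.1 kcal/mol at ωB97M-V/def2-TZVP. The shifts against the level of the geometry can be stated one at a time. For the change of basis alone, set against B3LYP-D3(BJ)/def2-SVP, B3LYP-D3(BJ)/def2-TZVP//B3LYP-D3(BJ)/def2-SVP raises the barrier, counted from the separated molecules, by 4.7 kcal/mol, both in electronic energy in the gas phase. With the other functional in its triple-zeta basis, set against B3LYP-D3(BJ)/def2-SVP, M06-2X/6-311+G(d,p)//B3LYP-D3(BJ)/def2-SVP raises the barrier, counted from the separated molecules, by 3.6 kcal/mol, both in electronic energy in the gas phase. With that functional in its double-zeta basis, set against B3LYP-D3(BJ)/def2-SVP, M06-2X/6-31G(d)//B3LYP-D3(BJ)/def2-SVP raises the barrier, counted from the separated molecules, by 2.7 kcal/mol, both in electronic energy in the gas phase.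

One point remains, the distance between the two zeros at the level of the geometry itself: counted from the complex of the two partners the barrier in electronic energy at B3LYP-D3(BJ)/def2-SVP in the gas phase is 7.8 kcal/mol higher than counted from the separated molecules. The depth of the complex is no sharp number here: in a double-zeta basis close partners borrow each other's basis functions, and that lowers both the complex and the transition state by a few kcal/mol against the separated molecules.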